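Bonds to make and break, then. Here is the step as drawn: `COc1ccc([C:5]#[N+:8][CH2-:7])cc1.C[N:9]=[CH2:4]>>COc1ccc([C:5]2=[N:8][CH2:7][N:9](C)[CH2:4]2)cc1`. C5-C4 forms. C7-N9 forms. C4-N9 drops to a single bond, and C5-N8 drops to a double bond. No bond breaks outright. C5 carries the methoxyphenyl ring, N8 bears the formal positive charge, and C7 is the methylene end with the formal negative charge. N9 carries the methyl group, and C4 is the methylene end of the imine. The product has a five-membered ring.

The step drawn here, read from left to right, is a 1,3-dipolar cycloaddition of a nitrile ylide to an imine.

Now I fix my questions. How high is the barrier of this step? Which kind of energy do I quote it in? From which zero do I count it?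

I need a convention before any energy, and I take this one: the setting, unless another is named: electronic energy, ωB97M-V/def2-TZVP//B3LYP-D3(BJ)/def2-SVP, the gas phase, with a barrier measured from the separated molecules. The calculation places the saddle point at a barrier of 5.0 kcal/mol above the separated molecules, in electronic energy at ωB97M-V/def2-TZVP//B3LYP-D3(BJ)/def2-SVP in the gas phase.

I walk through the kinds of energy one at a time. Zero-point energy is next, and with it I write a barrier of 6.4 kcal/mol above the separated molecules, in electronic energy with zero-point energy at ωB97M-V/def2-TZVP//B3LYP-D3(BJ)/def2-SVP in the gas phase.

The enthalpy of activation is the enthalpy of the saddle point minus the enthalpy of the point the count starts from. For this step I note a barrier of 5.9 kcal/mol above the separated molecules, in enthalpy at ωB97M-V/def2-TZVP//B3LYP-D3(BJ)/def2-SVP in the gas phase.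

Next I commit to a barrier of 18.1 kcal/mol above the separated molecules, in free energy (harmonic, 1 atm) at ωB97M-V/def2-TZVP//B3LYP-D3(BJ)/def2-SVP in the gas phase. Then I turn to the low modes. Treated that way, the step has a barrier of 18.9 kcal/mol above the separated molecules, in free energy (low modes after Grimme, 1 atm) at ωB97M-V/def2-TZVP//B3LYP-D3(BJ)/def2-SVP in the gas phase.

The standard state is the last item on my list. The harmonic treatment gives a barrier of 16.2 kcal/mol above the separated molecules, in free energy (harmonic, 1 M) at ωB97M-V/def2-TZVP//B3LYP-D3(BJ)/def2-SVP in the gas phase. The treatment after Grimme gives a barrier of 17.0 kcal/mol above the separated molecules, in free energy (low modes after Grimme, 1 M) at ωB97M-V/def2-TZVP//B3LYP-D3(BJ)/def2-SVP in the gas phase.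

Now the zero. So far I have counted from the separated molecules. The other start comes next, and there I write a barrier of 10.1 kcal/mol above the complex of the two partners, in electronic energy at ωB97M-V/def2-TZVP//B3LYP-D3(BJ)/def2-SVP in the gas phase. In the last kind of free energy on my list, the same start gives a barrier of 11.9 kcal/mol above the complex of the two partners, in free energy (low modes after Grimme, 1 M) at ωB97M-V/def2-TZVP//B3LYP-D3(BJ)/def2-SVP in the gas phase.

How far apart do the two zeros lie at the geometry level? I check that next. Counted from the complex of the two partners the barrier in electronic energy at B3LYP-D3(BJ)/def2-SVP in the gas phase is 6.5 kcal/mol higher than counted from the separated molecules. Keep basis-set superposition in mind: with a double-zeta basis, partners that sit close use each other's basis functions, so the complex and the saddle point both come out a few kcal/mol too low relative to the separated molecules.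

Where does the step lead? I look at the two ends of the path.

The step has a reaction energy of -57.6 kcal/mol between the minima at the two ends of the path, in electronic energy at B3LYP-D3(BJ)/def2-SVP in the gas phase.

The step has a reaction energy of -64.1 kcal/mol between the minima at the two ends of the path, in electronic energy at ωB97M-V/def2-TZVP//B3LYP-D3(BJ)/def2-SVP in the gas phase.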